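Draw the sulfine `CC(C)/[CH:2]=[S+:6]/[O-:1]` beside the alkene `[CH2:3]=[C:7](C)CC` and start with what sits on the reacting atoms. C2 of the sulfine carries an isopropyl group and one hydrogen, and it is joined to S6, which carries O1. On the alkene, C3 is a bare methylene end, while C7 carries a methyl group and an ethyl group. In the second reaction the alkene is `[CH2:3]=[C:7](C)OCC`: the ethyl group on C7 gives way to an ethoxy group, and every other atom stays as it was. The change therefore sits directly on an atom that gains a bond, with the ethoxy oxygen attached straight to C7.

The reaction as drawn for the ethyl member is `CC(C)/[CH:2]=[S+:6]/[O-:1].CC[C:7](C)=[CH2:3]>>CC[C@:7]1(C)[C@H:2](C(C)C)[S:6][O:1][CH2:3]1`. Two bonds form, C2-C7 and O1-C3, and a five-membered ring closes through C2, S6, O1, C3 and C7. C2-S6 drops to a single bond, and so does C7-C3.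

The forecaster reasoned that C2 would act as the electrophilic end of the sulfine and O1 as its nucleophilic end. An enol ether should be nucleophilic at C3 and should carry its cationic site at C7. Matching that polarity would put C3 on C2 and C7 on O1, and the path drawn here would run against it. The forecaster expected positive character to develop on C3, where the ethoxy oxygen could not spread it. It reasoned that the ethoxy group would be of limited electronic help, and that its lone pairs would add repulsion toward O1 and S6. An unpolarized ethyl alkene should suffer only a small penalty from the mismatch. The forecaster expected the ethyl member to have the lower barrier, by a moderate margin.

Barriers are counted from the separated molecules; unless something else is named they are given in electronic energy, in the gas phase, at ωB97M-V/def2-TZVP//B3LYP-D3(BJ)/def2-SVP. On the order of the two members, the blind forecast that the ethyl member would have the lower barrier holds: the barrier in electronic energy above the separated molecules at ωB97M-V/def2-TZVP//B3LYP-D3(BJ)/def2-SVP in the gas phase for the ethyl member, 24.1 kcal/mol, is lower than that for the ethoxy member, 30.5 kcal/mol. The blind forecast of 2.5 kcal/mol for the gap by which the ethyl member would lie below the other, both barriers taken in electronic energy above the separated molecules at ωB97M-V/def2-TZVP//B3LYP-D3(BJ)/def2-SVP in the gas phase, came out 3.9 kcal/mol too small. Going from the ethyl group to the ethoxy group on C7, the barrier in electronic energy above the separated molecules at ωB97M-V/def2-TZVP//B3LYP-D3(BJ)/def2-SVP in the gas phase of the ethoxy member lies 6.4 kcal/mol above that of the ethyl member.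

The transition state of each member is exo, with the reacting atoms in a ring of five. Endo and exo go by the alkene's methyl group here, and not by the group that is varied. The changed group stands on C7, and the bond to look at next is C2-C7, with O1-C3 at the other end of the ring. The optimised structures show lengths of 2.26 Å for C2-C7 and 2.08 Å for O1-C3 at the transition state of the ethyl member, against lengths of 2.23 Å for C2-C7 and 2.07 Å for O1-C3 at the transition state of the ethoxy member. Bond orders are Wiberg bond orders in the IAO basis, at B3LYP-D3(BJ)/def2-SVP. The two members are about the same in the O1-C3 distance, the share of its change in bond order that C2-C7 has made and the share of its change in bond order that O1-C3 has made, all at the transition state. Within each member, C2-C7 and O1-C3 are about equally far along at the transition state of the ethyl member, and at the transition state of the ethoxy member, C2-C7 and O1-C3 are about equally far along. On the position along the path, the transition state is early in both members.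

At the end of the step, with the ring closed, the reaction energy in electronic energy between the separate, relaxed molecules of the two sides at ωB97M-V/def2-TZVP//B3LYP-D3(BJ)/def2-SVP in the gas phase for the ethoxy member, -27.1 kcal/mol, is higher than that for the ethyl member, -31.3 kcal/mol. Turning back to the barriers, the barrier in electronic energy above the separated molecules at B3LYP-D3(BJ)/def2-SVP in the gas phase for the ethyl member, 12.5 kcal/mol, is lower than that for the ethoxy member, 16.8 kcal/mol.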